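What sits on and next to the reacting atoms, straight off the drawing: `Cc1ccc([N+:6]([CH-:3][C:2](C)=[CH2:5])=[CH2:8])cc1>>Cc1ccc([N:6]2[CH:3]=[C:2](C)[CH2:5][CH2:8]2)cc1`. The step drawn here, read from left to right, is a 1,5-electrocyclisation of a C-vinyl azomethine ylide. Left side: one open-chain molecule carrying two formal charges, plus on N6 and minus on C3. N6 bears a para-methylphenyl group, and C2 bears a methyl group. C3 has a single hydrogen. The reacting chain is five atoms long: C8, N6, C3, C2, C5. C5 and C8 are its two ends, both bare methylene carbons with nothing on them but hydrogen. Right side: one neutral molecule with a five-membered ring. The single new bond is C8-C5, between those two methylene ends, and that is what closes the ring. No link between two atoms is gone as drawn; the other changes in the drawing are changes of bond order. C3-C2 rises to a double bond. N6-C8 drops to a single bond. C2-C5 drops to a single bond as well. Both formal charges are gone on the right, and N6 is a neutral ring nitrogen. The double bond C3-C2 lies inside the ring with N6 on C3, so the product is a cyclic enamine. In this class one molecule becomes another; energies, geometries and harmonic frequencies alike come from B3LYP-D3(BJ)/def2-SVP, gas phase; a reaction energy here is the product side's energy less the reactant side's, taken between the reactant and the product, each at its lowest located minimum. In electronic energy the reaction energy is -44.6 kcal/mol, with zero-point energy -42.7 kcal/mol: this step's correction comes to +1.9 kcal/mol. The correction is a change in zero-point energy, the energy that every vibration keeps even at absolute zero: no molecule is gained or lost here, so the correction reflects stiffer or softer vibrations, not more or fewer of them. Whatever the class, over 14,077 computed steps in which one molecule becomes another, the largest with 26 non-hydrogen atoms, the corrections have their median at 0.0 kcal/mol; -0.9 kcal/mol to +1.8 kcal/mol holds four in five; for a step whose class is not counted, that gives: the electronic reaction energy as it stands, margin 1.8 kcal/mol. For the 124 steps counted in this class alone the correction has a median of +2.1 kcal/mol and spans +1.8 kcal/mol to +2.5 kcal/mol in four cases of five; this step's own correction lies inside that range. Knowing the class sharpens the estimate: add 2.1 kcal/mol to the electronic reaction energy of a further step to reach the one with zero-point energy, margin 0.4 kcal/mol (how far that range reaches from its median); both margins are on the correction between the two kinds of energy, neither on the level's own error. Worked on this step, the rule by the count of molecules keeps -44.6 kcal/mol; computed: -42.7 kcal/mol; 1.9 kcal/mol apart, outside the count's margin of 1.8 kcal/mol. By the class's median, -44.6 kcal/mol plus 2.1 kcal/mol, the estimate for this step is -42.5 kcal/mol: a gap of 0.2 kcal/mol to the computed -42.7 kcal/mol, inside the class's margin of 0.4 kcal/mol; of the two the class's rule lands nearer.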